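What sits on the reacting atoms? For the vinyl member the reaction as drawn is `C=C/[CH:5]=[N+:7](\C)[CH2-:4].CS[C:6]#[C:3]C>>C=C[C@H:5]1[N:7](C)[CH2:4][C:3](C)=[C:6]1SC`, and for the ethyl member it is `CC/[CH:5]=[N+:7](\C)[CH2-:4].CS[C:6]#[C:3]C>>CC[C@@H:5]1[N:7](C)[CH2:4][C:3](C)=[C:6]1SC`. The two azomethine ylides are `C=C/[CH:5]=[N+:7](\C)[CH2-:4]` and `CC/[CH:5]=[N+:7](\C)[CH2-:4]`, and both meet the same alkyne, `CS[C:6]#[C:3]C`. C5 bears the group that varies, vinyl in one member and ethyl in the other, and it is bonded to N7. N7 carries a methyl group and links C5 to C4, the methylene end of the ylide. On the alkyne, C6 bears the methylthio group and C3 a methyl group. The varied group stands directly on an atom that gains a bond: C5-C6 forms, and so does C4-C3. The product ring holds five atoms, N7, C4, C3, C6 and C5, with C3 and C6 joined by a double bond.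

What should the group on C5 do to the barrier? The forecaster reasoned that an ethyl group would be a weak donor and would push the filled frontier orbital of the ylide up. It reasoned that no conjugation would be lost when C5 bends toward C6. The forecaster argued that a vinyl group would extend the conjugation of the dipole, which would stabilise the starting ylide and lower that orbital. The forecaster expected part of that conjugation to be given up at the transition state. It concluded that the ethyl member would cross its barrier more easily, and that a definite gap would separate the two.

The setting, unless another is named: electronic energy, ωB97M-V/def2-TZVP//B3LYP-D3(BJ)/def2-SVP, the gas phase, with a barrier measured from the separated molecules. For the direction of the effect, the blind forecast that the ethyl member would have the lower barrier holds: the barrier in electronic energy above the separated molecules at ωB97M-V/def2-TZVP//B3LYP-D3(BJ)/def2-SVP in the gas phase for the ethyl member, -3.8 kcal/mol, is lower than that for the vinyl member, -0.4 kcal/mol. The blind forecast of 2.0 kcal/mol for the gap by which the ethyl member would lie below the other, both barriers taken in electronic energy above the separated molecules at ωB97M-V/def2-TZVP//B3LYP-D3(BJ)/def2-SVP in the gas phase, came out 1.4 kcal/mol too small, which counts as a hit. Side by side, the barrier in electronic energy above the separated molecules at ωB97M-V/def2-TZVP//B3LYP-D3(BJ)/def2-SVP in the gas phase of the ethyl member lies 3.4 kcal/mol below that of the vinyl member.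

How do the transition states compare at C5, the atom that carries the change? Bond orders are Wiberg bond orders in the IAO basis, at B3LYP-D3(BJ)/def2-SVP. The bond to ask about next is C5-C6, the new bond on that atom. The two members are about the same in the C5-C6 distance and the share of its change in bond order that C5-C6 has made, all at the transition state.

And at the other end of the dipole? C4-C3 joins the methylene end to the alkyne carbon that bears the methyl group. C4-C3 at the transition state of the vinyl member, 2.36 Å, is shorter than that bond at the transition state of the ethyl member, 2.54 Å. In bond order, the share of its change in bond order that C4-C3 has made at the transition state of the ethyl member, 15%, is smaller than that at the transition state of the vinyl member, 22%. Each member also has its own pair of distances: C5-C6 at the transition state of the vinyl member, 2.69 Å, is longer than C4-C3, 2.36 Å, and C5-C6 at the transition state of the ethyl member, 2.71 Å, is longer than C4-C3, 2.54 Å. For the ethyl member's two new bonds, C4-C3 and C5-C6 are about equally far along at the transition state of the ethyl member. As for the position on the path, the transition state is early in both members.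

Where does the step end? The reaction energy in electronic energy between the separate, relaxed molecules of the two sides at ωB97M-V/def2-TZVP//B3LYP-D3(BJ)/def2-SVP in the gas phase for the ethyl member, -93.3 kcal/mol, is lower than that for the vinyl member, -83.8 kcal/mol.

Does the C4-C3 distance at the transition state go along with the barrier here?

In this pair the lower barrier in electronic energy above the separated molecules at ωB97M-V/def2-TZVP//B3LYP-D3(BJ)/def2-SVP in the gas phase goes with the longer C4-C3 distance at the transition state.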